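For the step `C/[CH:1]=[CH:8]\C.C[N:6](O)[C:5](=O)O>>C[C@H:1]([C@H:8](C)[C:5](=O)O)[N:6](C)O`, what barrier does the calculation give at two levels of theory, where does this step stand among the steps of its class, and what allowance does a next step of that class need? C5-C8 and N6-C1 have to form, N6-C5 has to break, and C8-C1 drops to a single bond. The bonds that change in this step: a carbon-carbon bond forms, a carbon-nitrogen bond forms, a carbon-nitrogen bond breaks and a carbon-carbon double bond becomes a single bond; the members of its class, steps that start from two molecules, drawn from a public data set and recomputed here, share this pattern. In the steps of one class the same bonds change and the same ones share an atom; the members have at most 10 non-hydrogen atoms. One reactant is an alkene of four carbons: C1 and C8 are joined by the double bond, each of them bears one hydrogen and one methyl group, and the two methyl groups are drawn cis. The other reactant is a carbamic acid substituted on nitrogen: N6 bears a methyl group, a hydroxyl group and C5, and C5 bears a carbonyl oxygen and a hydroxyl group as well. N6-C5 is the single bond that joins the nitrogen to the carboxyl carbon. At the saddle point the reacting atoms C1, C8, C5 and N6 form a ring of four atoms. The product is a carboxylic acid with a new chain running from the carboxyl carbon C5 through C8 and C1 to N6: C8 now bears C5 as well as its hydrogen and methyl group, and C1 now bears N6 as well as its hydrogen and methyl group. C1 and C8 each carry four different groups in the product, and the drawing fixes the configuration at each. On geometries from B3LYP-D3(BJ)/def2-SVP throughout: electronic energies in the gas phase, with barriers from the separated molecules. +4.5 kcal/mol: by so much this step's barrier moves from B3LYP-D3(BJ)/def2-SVP, 43.3 kcal/mol, to ωB97M-V/def2-TZVP, 47.8 kcal/mol. The 217 steps of its class computed alike show +3.7 kcal/mol in the median for that change, eight of ten between +2.1 kcal/mol and +5.5 kcal/mol: this step lies inside that span. For a next step computed alike expect the barrier at ωB97M-V/def2-TZVP within 1.8 kcal/mol of its barrier at B3LYP-D3(BJ)/def2-SVP plus the class's median: in the class itself that held for eight of ten or more of the steps. With nothing added this step's barriers at B3LYP-D3(BJ)/def2-SVP and at ωB97M-V/def2-TZVP lie 4.5 kcal/mol apart; once the median is added the distance is 0.8 kcal/mol (the sum: 47.0 kcal/mol): within the allowance. This step is itself among the 217 steps counted.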